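`C[Si](C)(C)O[C:7]([CH2:3][SiH:2](C)C)=[O:8]`

Si2-O8 has to be made and Si2-C3 has to be broken in this reaction: `C[Si](C)(C)O[C:7]([CH2:3][SiH:2](C)C)=[O:8]>>C[Si](C)(C)O[C:7](=[CH2:3])[O:8][SiH:2](C)C`. The step drawn here, read from left to right, is a 1,3-shift of a silyl group from carbon to oxygen.

The reactant, `C[SiH:2](C)[CH2:3][C:7](=[O:8])O[Si](C)(C)C`, is a silyl ester of an acetic acid that carries silicon on its alpha carbon. Start at C7, the carbonyl carbon. It has three neighbours: O8, the carbonyl oxygen, joined to it by a double bond; the ester oxygen, which carries a trimethylsilyl group; and C3, a methylene carbon. C3 bears two hydrogens and, as its remaining substituent, Si2. Si2 is the silicon that changes place. It carries two methyl groups and one hydrogen, and these three stay on it in the step as drawn. The molecule holds two silicon atoms of different kinds: Si2, with a hydrogen on it and bonded to carbon, and the trimethylsilyl silicon, bonded to oxygen. The trimethylsilyl group and its ester oxygen appear unchanged on both sides of the drawing, and that oxygen stays on C7. The reacting atoms form a chain: Si2, C3, C7, O8. Si2 leaves one end of that chain and arrives at the other.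

In the product, `[CH2:3]=[C:7]([O:8][SiH:2](C)C)O[Si](C)(C)C`, C3-C7 rises to a double bond and C7-O8 drops to a single bond. C3 is now a terminal methylene carbon, O8 now bears Si2, and C7 bears two oxygens, each with a silicon on it.

Barriers from the reactant at its lowest located minimum, in electronic energy, in the gas phase, on geometries optimised at B3LYP-D3(BJ)/def2-SVP. This step's barrier is 38.0 kcal/mol at B3LYP/def2-SVP and 38.3 kcal/mol at B3LYP-D3(BJ)/def2-SVP: it moves by +0.3 kcal/mol. Among the 118 steps of its class computed alike the median move is +1.0 kcal/mol; between -0.1 kcal/mol and +1.7 kcal/mol lie eight of ten: this step lies inside that span. For a next step of this class computed alike: add the class's median to the barrier at B3LYP/def2-SVP and allow for 1.1 kcal/mol: in eight of ten or more of these steps the sum lay that near the barrier at B3LYP-D3(BJ)/def2-SVP. For this step too the sum came within the allowance: 39.0 kcal/mol, 0.7 kcal/mol from its barrier at B3LYP-D3(BJ)/def2-SVP; taken as it is, the barrier at B3LYP/def2-SVP misses that at B3LYP-D3(BJ)/def2-SVP by 0.3 kcal/mol; this step is one of the 118 steps counted.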